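`C[N:1]([CH2:5][CH:8]=[CH2:9])[C:7](c1ccccn1)=[CH2:4]`

I start with the bonds. C4-C9 forms. N1-C5 breaks. Those are the two that count as made and broken. The other four bonds of the reacting set sit between them.

Let me lay the reactant out: `C[N:1]([CH2:5][CH:8]=[CH2:9])[C:7](c1ccccn1)=[CH2:4]`. N1 carries a methyl group, an allyl chain and a vinyl carbon. The allyl chain runs from C5 through C8 to C9. The vinyl carbon is C7, which also bears the pyridyl ring and is doubly bonded to the methylene end C4. So I walk from C4 to C7, to N1, to C5, to C8, to C9, and the two ends of that chain are the atoms that must meet.

Now the product: `C/[N:1]=[C:7](/c1ccccn1)[CH2:4][CH2:9][CH:8]=[CH2:5]`. C7-N1 rises to a double bond. C4-C7 drops to a single bond. C5-C8 rises to a double bond. C8-C9 drops to a single bond. The nitrogen ends up in an imine, and the chain on C7 ends in a new terminal alkene at C5.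

At the saddle point the reacting atoms form a ring of six atoms, and the calculation finds it as a boat. The geometries, saddle point and minima on both sides, were optimised at B3LYP-D3(BJ)/def2-SVP in the gas phase. Every other level is a single point on those geometries.

What is open? How high is the barrier at the geometry's own level? What does each of the other levels do to that number? What is the part of the dispersion term?

I need a convention for the energies, so I fix it now: barriers are counted from the reactant at its lowest located minimum; unless something else is named they are given in electronic energy, in the gas phase, at B3LYP-D3(BJ)/def2-SVP.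

Shifts come before barriers. I begin inside the same family of levels, with the dispersion term: at B3LYP-D3(BJ)/def2-SVP, in electronic energy, the D3(BJ) dispersion term lowers the barrier, counted from the reactant at its lowest located minimum, by 3.6 kcal/mol. Next I change the basis set as well: set against B3LYP-D3(BJ)/def2-SVP, B3LYP/6-31G(d)//B3LYP-D3(BJ)/def2-SVP raises the barrier, counted from the reactant at its lowest located minimum, by 1.9 kcal/mol, both in electronic energy in the gas phase.

Now the other family, with the basis set of the geometry: set against B3LYP-D3(BJ)/def2-SVP, ωB97X-D/def2-SVP//B3LYP-D3(BJ)/def2-SVP raises the barrier, counted from the reactant at its lowest located minimum, by 8.4 kcal/mol, both in electronic energy in the gas phase. Then its triple-zeta partner: set against B3LYP-D3(BJ)/def2-SVP, ωB97X-D/def2-TZVP//B3LYP-D3(BJ)/def2-SVP raises the barrier, counted from the reactant at its lowest located minimum, by 6.9 kcal/mol, both in electronic energy in the gas phase.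

With the shifts told, I turn to the barriers themselves. For this boat saddle point, on the geometries optimised at B3LYP-D3(BJ)/def2-SVP, the saddle point's and those of the minima on both sides, the barrier in electronic energy above the reactant at its lowest located minimum in the gas phase comes to 37.0 kcal/mol at B3LYP-D3(BJ)/def2-SVP, 38.9 kcal/mol at B3LYP/6-31G(d), 40.6 kcal/mol at B3LYP/def2-SVP, 45.5 kcal/mol at ωB97X-D/def2-SVP and 43.9 kcal/mol at ωB97X-D/def2-TZVP.

The reaction energy gets its own look. How does the imine side stand against the enamine side? At the geometry's own level the calculation gives a -9.7 kcal/mol reaction energy in electronic energy between the separate, relaxed molecules of the two sides at B3LYP-D3(BJ)/def2-SVP in the gas phase. The single point with the triple-zeta basis yields a -10.6 kcal/mol reaction energy in electronic energy between the separate, relaxed molecules of the two sides at ωB97X-D/def2-TZVP//B3LYP-D3(BJ)/def2-SVP in the gas phase.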